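`C[C:9](C)=[S+:4][O-:2].O=C/[CH:8]=[CH:5]/c1ccco1>>C[C:9]1(C)[S:4][O:2][C@H:5](c2ccco2)[C@H:8]1C=O`

`C[C:9](C)=[S+:4][O-:2].CC/[CH:5]=[CH:8]/C=O>>CC[C@@H:5]1[O:2][S:4][C:9](C)(C)[C@H:8]1C=O`

The two reactions shown share their class: either one, taken from left to right as drawn, is a 1,3-dipolar cycloaddition of a sulfine (a thiocarbonyl oxide) to an alkene.

Same in both: the sulfine on the left-hand side. C9 carries two methyl groups and a double bond to S4, and S4, formally positive, is bonded to O2, formally negative. Its partner on that side is an alkene with the double bond C8-C5 and a formyl group on C8. The right-hand side is one molecule each time, a five-membered ring running C9, S4, O2, C5, C8 and back to C9. New bonds there: C9-C8 and O2-C5. C9-S4 drops to a single bond, C8-C5 drops to a single bond, and the formal charges on S4 and O2 are gone. Now the one group that is changed, on C5. The 2-furyl member, drawn first, has a 2-furyl group there, joined through a ring carbon; the ethyl member, drawn second, has an ethyl group, joined through its methylene end. On the left-hand side this group is on an alkene carbon, and on the right-hand side it is on the ring carbon bonded to O2. Note for later: on both sides it stands directly on an atom whose bonds change.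

Both reaction energies are defined alike: the difference between the separate, relaxed molecules of the two sides, with the left-hand side subtracted; in the solvent model no structure is relaxed again: reactants and products stand as optimised in the gas phase; lower means more negative or less positive, and a lower member is named only where the two differ by more than 1.0 kcal/mol; the four reaction energies are electronic energies, computed at B3LYP-D3(BJ)/def2-SVP.

In the gas phase the reaction energy of the 2-furyl member is -26.2 kcal/mol and that of the ethyl member -33.9 kcal/mol, so that the ethyl member lies 7.7 kcal/mol lower.

The 2-furyl member's reaction energy in a conductor-like polarizable continuum model of acetonitrile amounts to -21.1 kcal/mol, the ethyl member's to -29.6 kcal/mol; the difference comes to 8.5 kcal/mol, and the lower value belongs to the ethyl member.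

The ethyl member's reaction energy less the 2-furyl member's equals the energy of an exchange on paper, in which the ethyl member's reaction runs forwards and the 2-furyl member's backwards.

Between the gas phase and the conductor-like model of acetonitrile the shifts in reaction energy are +5.1 kcal/mol for the 2-furyl member, +4.3 kcal/mol for the ethyl member; the difference was -7.7 kcal/mol and becomes -8.5 kcal/mol: a change of 0.8 kcal/mol.

The count for this class covers 480 pairs built from 376 reactions: the median shift of a reaction energy is 3.4 kcal/mol in size, the median change of a difference 0.6 kcal/mol; eight in ten differences change by 1.1 kcal/mol or less; ranking is possible in the gas phase for 374 pairs: in the conductor-like model of acetonitrile the ranking comes out the same in 338, opposite in none, too close to call in 36; that count includes this pair.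

Given a further pair from this class, no correction is applied: the difference in the gas phase is taken over in the conductor-like model of acetonitrile, and eight times out of ten that misses by 1.1 kcal/mol or less; of the 374 ranked pairs the ranking survives in 338; single reaction energies are shifted at least twice as much, 3.4 kcal/mol against 0.6 kcal/mol in the median; agreement between the two settings is counted; the accuracy of the continuum model is a separate matter.

This pair's own difference changes by 0.8 kcal/mol between the two settings, within the rule's 1.1 kcal/mol; the ranking is the same both times: the ethyl member lies lower in the gas phase and in the conductor-like model of acetonitrile.

How often such an estimate holds was counted on some computed cases of the class; for further cases it may hold less often.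

The def2-SVP basis is too small for the bonds of oxidised sulfur. With the geometries unchanged, a better level, ωB97M-V/def2-TZVP, gives gas-phase reaction energies of -22.3 kcal/mol for the 2-furyl member and -27.8 kcal/mol for the ethyl member.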